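The bonds you have to make in `C[C-:8](C)[N+:3]#[CH:9].COC(=O)[C:4]#[N:6]>>COC(=O)[C:4]1=[N:6][C:8](C)(C)[N:3]=[CH:9]1` are C9-C4 and C8-N6. Nothing breaks outright. The drawing shows C4-N6 and N3-C9 each as a triple bond on the left and a double bond on the right. As drawn, from left to right, this step is a 1,3-dipolar cycloaddition of a nitrile ylide to a cyano group. Before we go on, let us name the players: partner A is `[CH:9]#[N+:3][C-:8](C)C`, which bears N3, C8 and C9, and partner B is `COC(=O)[C:4]#[N:6]`, which bears C4 and N6.

What sits on the reacting atoms? Look at your drawing and read it off: C8 carries two methyl groups, C9 carries one hydrogen, and C4 carries the ester group. The drawn product is a five-membered ring with two nitrogens in it. That gives you the questions for today. How far along are the new bonds at the saddle point? Which partner gives up electrons? What does it cost to bend each partner into shape? How high is the barrier, and where does the step end?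

Begin with the geometry. The optimised saddle point has 2.24 Å for C9-C4 and 2.37 Å for C8-N6 at the transition state. Now compare the finished ring, with C9-C4 measuring 1.49 Å at the product end of the path and C8-N6 measuring 1.47 Å.

How far have these bonds come in electronic terms? For that question you want bond orders, and charges are IAO charges and bond orders are Wiberg bond orders in the IAO basis, at B3LYP-D3(BJ)/def2-SVP. Here, the bond order of C8-N6 at the transition state, 0.18, is smaller than that of C9-C4, 0.26. Put as progress, the two forming bonds have made 20% of their change in bond order on average at the transition state, and the structure has a synchronicity of 0.85 at the transition state. What of C4-N6 and N3-C8, whose computed order goes down along the path? The saddle point holds a bond order of 2.59 for C4-N6 at the transition state and a bond order of 1.48 for N3-C8. Where does all this sit on the path? In this calculation, the saddle point is early, and the path has a single stage.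

Which partner gives up electrons? You can answer that from the charge on each whole partner: partner A has given up 0.24 e of charge at the transition state, and partner B has taken up 0.24 e of charge at the transition state.

Now we turn to energies, and energies are given in electronic energy at M06-2X/def2-TZVP//B3LYP-D3(BJ)/def2-SVP in the gas phase and a barrier is counted from the separated molecules, unless something else is named. What does the bending cost? Here, the electronic distortion energy of partner A at B3LYP-D3(BJ)/def2-SVP in the gas phase, 10.5 kcal/mol, is larger than that of partner B, 5.0 kcal/mol. Set against those costs stands an electronic interaction energy of -20.2 kcal/mol between the two distorted partners at the transition state at B3LYP-D3(BJ)/def2-SVP in the gas phase.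

How high is the barrier, then? The calculation gives a barrier of -2.1 kcal/mol at M06-2X/def2-TZVP//B3LYP-D3(BJ)/def2-SVP in the gas phase, in electronic energy, above the separated molecules. Keep beside it a barrier of 6.6 kcal/mol at M06-2X/def2-TZVP//B3LYP-D3(BJ)/def2-SVP in the gas phase, in electronic energy, above the complex of the two partners. The separated molecules first bind to a complex that lies 8.7 kcal/mol below them; the saddle point lies above that complex and below the separated molecules: hence the minus sign.

And where does the step end, once the ring stands? It ends with a reaction energy of -67.9 kcal/mol at M06-2X/def2-TZVP//B3LYP-D3(BJ)/def2-SVP in the gas phase, in electronic energy, between the separate, relaxed molecules of the two sides.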